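Notes to self on the step `[H]/[N:6]=[CH:7]/[CH:1]=[CH:4]/N.C=[CH:5]C>>C=[C:5](C)[CH:4](N)/[CH:1]=[CH:7]\[NH2:6]`. Start with what sits where. The azadiene `[H]/[N:6]=[CH:7]/[CH:1]=[CH:4]/N` is a chain that runs from the imine nitrogen N6 through C7 and C1 to C4, and C4 carries an amino group. N6 carries one hydrogen of its own. The partner `C=[CH:5]C` reacts at C5, the inner alkene carbon, which bears a methyl group, the hydrogen H5 and the double bond to the terminal methylene. That double bond is still drawn in the product `C=C(C)C(N)/C=C\N`.

Bond bookkeeping from the drawings: C4-C5 forms, N6-H5 forms, C5-H5 breaks. Inside the chain, N6-C7 drops to a single bond, C1-C7 rises to a double bond, and C4-C1 drops to a single bond. The reacting atoms H5, C5, C4, C1, C7 and N6 form a ring of six atoms at the transition state.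

What would one expect from the structures alone? The forecaster reasoned that the alkene double bond stays out of the event, so that the vinylic bond to H5 should get no allylic help. It thought the amino group on C4 would assist somewhat by pushing electron density toward N6. It still expected a very high barrier. The forecaster argued that the bond to H5 is the costly part, so it should stretch first and the new bond from N6 to H5 should tighten afterwards. The forecaster judged the bond exchange to be roughly thermoneutral, so the transition state should sit in the middle of the path. It expected one pass through one transition state.

Conventions for everything below: the level is B3LYP-D3(BJ)/def2-SVP in the gas phase and the energies are given in electronic energy, unless something else is named; a barrier is counted from the complex of the two partners. Also, the bond orders are of Wiberg's kind, in the IAO basis and the charges are IAO charges.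

Now walk the path from the reactant end. The thing to look at near the start is where H5 stands between C5 and N6, and how distant C4 is from C5: at 4% of the stretch of the path in which the bonds change the electronic energy at B3LYP-D3(BJ)/def2-SVP in the gas phase is 9.4 kcal/mol above the complex of the two partners, with C4-C5 at 2.67 Å (bond order 0.03), N6-H5 at 1.83 Å (0.08), C5-H5 at 1.09 Å (0.86).

Next question: where is the top, and how high? In the calculation, the transition state comes at 51% of the stretch of the path in which the bonds change. The climb comes out as a 36.3 kcal/mol barrier in electronic energy above the complex of the two partners at B3LYP-D3(BJ)/def2-SVP in the gas phase. A single point on the same geometry gives a 41.3 kcal/mol barrier in electronic energy above the complex of the two partners at ωB97M-V/def2-TZVP//B3LYP-D3(BJ)/def2-SVP in the gas phase. On the height, the blind forecast of 50.0 kcal/mol for the barrier in electronic energy above the complex of the two partners at B3LYP-D3(BJ)/def2-SVP in the gas phase came out 13.7 kcal/mol too high. As for the location of the top, the blind forecast that the transition state would be central holds: judged by how far the bond changes have come, the transition state is central.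

What about H5 leaving C5 and arriving at N6? The forecast that C5-H5 would change before N6-H5 along the path does not hold: along the path C5-H5 and N6-H5 change together. For the carbon-carbon bond I only note that C5-H5 is further along than C4-C5 at the transition state.

Then the product end. Check the same three distances again, now with H5 on the nitrogen side: at 96% of the stretch of the path in which the bonds change the electronic energy at B3LYP-D3(BJ)/def2-SVP in the gas phase is 7.5 kcal/mol above the complex of the two partners, with C4-C5 at 1.78 Å (bond order 0.85), N6-H5 at 1.01 Å (0.86), C5-H5 at 1.99 Å (0.04).

Last item, the overall form of the profile: the blind forecast that the path would run in one stage holds: the path has a single stage.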